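`c1cc(-c2ccoc2)[n:3][c:7]([N:6]=[N+:9]=[N-:2])c1>>c1cc(-c2ccoc2)[n:3]2[n:2][n:9][n:6][c:7]2c1`

`CCOc1ccc[c:7]([N:6]=[N+:9]=[N-:2])[n:3]1>>CCOc1ccc[c:7]2[n:6][n:9][n:2][n:3]12`

The two reactions drawn here belong to one class: read from left to right, each is an azide-tetrazole ring closure.

The working end is the same in the 3-furyl member and the ethoxy member: a six-membered pyridine ring with its ring nitrogen N3, and next to it the ring carbon C7, which carries an azide. The azide is a chain of three nitrogens: N6 sits on C7, N9 stands in the middle with a formal plus charge, and N2 is the free end with a formal minus charge. In both reactions one new bond forms, N3-N2, and no bond breaks as drawn. The free end of the azide closes onto the ring nitrogen, and the chain becomes part of a ring.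

The one group that changes sits on the other ring carbon bonded to N3. The 3-furyl member has a furan ring there, joined through a ring carbon that is not bonded to the furan oxygen, and the ethoxy member has an ethoxy group, joined through its oxygen. Either group therefore stands on the atom next to N3, an atom that gains a bond, and neither group is part of the new ring.

Each product is neutral as drawn and has a new five-membered ring of N3, N2, N9, N6 and C7, four nitrogens and one carbon, fused to the six-membered ring through N3 and C7.

At 1.0 kcal/mol or less a gap counts as too close to call; each structure is the one optimised in the gas phase, with the solvent model added by a single-point calculation; the two barriers have the same kind of zero: the reactant at its lowest located minimum; the barriers are given in electronic energy, all of them at B3LYP-D3(BJ)/def2-SVP.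

The 3-furyl member comes to a barrier of 19.6 kcal/mol in the gas phase, the ethoxy member to one of 23.4 kcal/mol; the gap is 3.8 kcal/mol, and the lower barrier is the 3-furyl member's.

The barriers in a conductor-like polarizable continuum model of acetonitrile are 18.7 kcal/mol for the 3-furyl member and 21.8 kcal/mol for the ethoxy member: the two lie 3.1 kcal/mol apart, and the 3-furyl member has the lower barrier.

With the change of medium the 3-furyl member's barrier moves by -0.9 kcal/mol and the ethoxy member's by -1.6 kcal/mol; the ethoxy member's barrier less the 3-furyl member's makes a gap of +3.8 kcal/mol before the change and of +3.1 kcal/mol after, a move of 0.7 kcal/mol.

With 447 pairs of 391 reactions of this class counted, a barrier's move has a median size of 1.0 kcal/mol, a gap's move one of 0.3 kcal/mol, and eight of ten gaps move by no more than 0.5 kcal/mol; where the gap is called in the gas phase, in 86 pairs, the order holds in the conductor-like model of acetonitrile in 63, turns in none and is too close to call in 23; this pair is among those counted.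

With a further pair of the class in view, the gap in the gas phase stands for the gap in the conductor-like model of acetonitrile, give or take 0.5 kcal/mol in eight cases of ten; the barriers themselves move at least twice as far: 1.0 kcal/mol in the median against 0.3 kcal/mol; these numbers are on the change of medium alone, not on how true the continuum model is.

The gap of this pair moves by 0.7 kcal/mol, which lies beyond the 0.5 kcal/mol that covers eight cases of ten; the pair's order holds: the 3-furyl member has the lower barrier in the gas phase and in the conductor-like model of acetonitrile.

How often such an estimate holds was counted on some computed cases of the class; for further cases it may hold less often.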